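I keep seeing several numbers for the barrier of one saddle point, so which one is the barrier?

Begin with the bonds that have to be made in `Cl[C:4]([CH:2]=[CH2:7])=[CH2:6].CC(=O)OC[CH:1]=[O:3]>>CC(=O)OC[C@H:1]1[CH2:7][CH:2]=[C:4](Cl)[CH2:6][O:3]1`: C7-C1 forms and C6-O3 forms. As drawn, from left to right, this step is a hetero-Diels-Alder reaction of a diene with a heterodienophile. Around those two new bonds the drawing asks for more. C1-O3 drops to a single bond. C7-C2 drops to a single bond, and so does C4-C6. C2-C4 rises to a double bond. The chlorine stays on C4, and the acetoxymethyl group stays on C1. The finished ring holds six atoms: C1, C7, C2, C4, C6 and O3. In the calculation the transition state is endo, the reference group being the acetoxymethyl group, and the reacting atoms form a ring of six atoms.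

That is one saddle point, and your question now splits into parts. From which starting point is the climb counted? Which level of theory supplies the energy for that one set of structures? How far does the number move when either choice changes?

To say anything at all, we have to fix a convention. Here the level is ωB97M-V/def2-TZVP//B3LYP-D3(BJ)/def2-SVP in the gas phase, energies are told in electronic energy and a barrier is measured from the separated molecules, save where something else is named. Under that convention, this saddle point carries a 25.3 kcal/mol barrier above the separated molecules, in electronic energy at ωB97M-V/def2-TZVP//B3LYP-D3(BJ)/def2-SVP in the gas phase.

Take the starting point next. The two partners can be counted apart, or from the complex they form at the reactant end of the path, and that minimum is a starting point of its own. Seen from that minimum, the same saddle point carries a 26.5 kcal/mol barrier above the complex of the two partners, in electronic energy at ωB97M-V/def2-TZVP//B3LYP-D3(BJ)/def2-SVP in the gas phase. How far apart do the two zeros lie at the level that supplied the geometries? Counted from the complex of the two partners the barrier in electronic energy at B3LYP-D3(BJ)/def2-SVP in the gas phase is 2.6 kcal/mol higher than counted from the separated molecules. One caution: in a basis of this size each partner borrows the other's basis functions once the two are close, which lowers the complex and the transition state by a few kcal/mol against the separated molecules (basis-set superposition).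

Now hold the structures still and change only the method behind the energy. One set of structures, the saddle point and the minima on both sides as optimised at B3LYP-D3(BJ)/def2-SVP, gives a barrier in electronic energy above the separated molecules in the gas phase of 19.5 kcal/mol at B3LYP-D3(BJ)/def2-SVP, 26.1 kcal/mol at B3LYP/6-31G(d), 18.1 kcal/mol at B3LYP-D3(BJ)/6-31G(d), 22.8 kcal/mol at ωB97X-D/def2-SVP and 25.3 kcal/mol at ωB97M-V/def2-TZVP. Each of those entries can be read against the level that produced the geometries, so take them one at a time. Set against B3LYP-D3(BJ)/def2-SVP, B3LYP/6-31G(d)//B3LYP-D3(BJ)/def2-SVP raises the barrier, counted from the separated molecules, by 6.6 kcal/mol; both barriers are in electronic energy in the gas phase. Next, set against B3LYP-D3(BJ)/def2-SVP, B3LYP-D3(BJ)/6-31G(d)//B3LYP-D3(BJ)/def2-SVP lowers the barrier, counted from the separated molecules, by 1.4 kcal/mol; both barriers are in electronic energy in the gas phase. And for the third method, set against B3LYP-D3(BJ)/def2-SVP, ωB97X-D/def2-SVP//B3LYP-D3(BJ)/def2-SVP raises the barrier, counted from the separated molecules, by 3.3 kcal/mol; both barriers are in electronic energy in the gas phase.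

Where does the step lead, once the ring is closed? The path ends with a -26.1 kcal/mol reaction energy between the minima at the two ends of the path, in electronic energy at ωB97M-V/def2-TZVP//B3LYP-D3(BJ)/def2-SVP in the gas phase. The geometry's own level has a -24.9 kcal/mol reaction energy between the minima at the two ends of the path, in electronic energy at B3LYP-D3(BJ)/def2-SVP in the gas phase.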